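The fused rings, both phenyl groups and the acetyl group keep all their bonds on both sides of this step. I look at the drawing.

`n1nc2c([c:5]([NH:7][C:3](=[O:2])[CH3:8])[nH:4]n2)c(c1-c1ccccc1)-c1ccccc1`

The moving part is C3-N7, the link from the carbonyl carbon to the nitrogen on the ring. No bond forms or breaks: this is a rotation around the carbon-nitrogen bond in an N-aryl amide. I note that C5 sits in the pyrazole ring, and that its neighbour N4 carries H4. The neural network potential OrbMol v2 gave the coordinates and energies.

The forecaster had the drawing, the kind of step and a note on the starting form, and no number. It took the start for the ordinary secondary amide arrangement, with O2 on the ring side leaning toward H4 to close a hydrogen-bonded ring, and judged that form especially comfortable. It placed the methyl C8 on the ring side at the end, where the hydrogen bond was lost, the less favoured amide form carried its usual penalty, and the methyl pushed the ring out of plane at a cost in conjugation. It therefore put the end clearly above the start. At the saddle it had the nitrogen lone pair leave the carbonyl and N7 pyramidalise. It reasoned that the electron-poor fused ring competed for the lone pair and eased the barrier a little, while the lost hydrogen bond pushed it up, leaving a figure somewhat above that of a plain secondary amide. It also had C3-N7 lengthen as its partial double bond was lost.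

Now I check the calculation. OrbMol v2 approximates ωB97M-V/def2-TZVPD. I start with the energies. Gas-phase electronic energy is meant, counted from the first minimum. I read a barrier of 21.1 kcal/mol. One initial conformer underlies the barrier. For the barrier the forecast stood at 19.0 kcal/mol, 2.1 kcal/mol too low. The step ends 6.2 kcal/mol above its start. On the end minus the start the forecaster offered 6.5 kcal/mol, which is 0.3 kcal/mol too high. That leaves 14.9 kcal/mol for the reverse step.

Next I take the axis. C3-N7 is 1.37 Å at the outset, 1.45 Å at the top and 1.39 Å at the finish. For the axis at the saddle point the forecast was 1.44 Å, 0.01 Å too short.

Then I follow the atoms. The side of O2 is held by C5 at the outset and by H7 at the finish. At the top the torsion angle O2-C3-N7-H7 comes to 62°; it is about 180° at the outset and about 10° at the finish. The torsion O2-C3-N7-C5 passes from about 0° at the outset to -64° at the top and to about 165° at the finish. At the top C5 and H7 straddle the carbonyl plane and lean toward O2. At the outset the sum of the three bond angles at N7 is 360°, at the top about 335°, at the finish 355°. C3-O2 stands at 1.20 Å at the top, against 1.22 Å at the outset and 1.21 Å at the finish. At the top C3-C8 reads 1.49 Å; it is 1.51 Å at the outset and 1.51 Å at the finish.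

What happens to H4? At the top the contact H4···O2 measures 2.3 Å; it is 2.1 Å at the outset and 4.4 Å at the finish. And the ring? A turn about N7-C5 comes with the motion. The tilt about N7-C5, counted from flat, reads about 40° at the top, against about 0° at the outset and about 85° at the finish. Only one of the two paths over the top was calculated.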